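The reacting carbons of `C[CH:4]([OH:2])[CH:7](O)[O:6]N>>C[CH:4]([O:6]N)[CH:7](O)[OH:2]` are neighbours, C4 and C7. C4 carries a methyl group, one hydrogen and the hydroxyl oxygen O2; C7 carries one hydrogen, another hydroxyl group and O6, and O6 in turn bears an amino group. Two carbon-oxygen bonds form and two carbon-oxygen bonds break: this step and the other members of its class, steps that start from one molecule, taken from two public data sets and computed anew, share this pattern of bonds. The class takes in which changing bonds share an atom and leaves out all else in a structure; in size the members go up to 9 non-hydrogen atoms.

What kind of molecule enters, and what kind leaves? The reactant is an open chain of three carbons with no ring and no formal charge, and the product is an isomer of it.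

Which bonds change between the labelled atoms? The two oxygens O2 and O6 trade their carbons. C4-O2 breaks and C7-O6 breaks, while C7-O2 forms and C4-O6 forms, all in the same step.

What do the reacting atoms make at the saddle point? There C4, O2, C7 and O6 form a ring of four atoms, with the two breaking bonds and the two forming bonds as its sides.

What is new in the product? C4 now bears the aminooxy group through O6, and C7 bears two hydroxyl groups, one of them through O2.

Gas phase, electronic energies, barriers from the minimum at the reactant end of the path; the geometries come from B3LYP-D3(BJ)/def2-SVP. 79.7 kcal/mol at B3LYP-D3(BJ)/def2-SVP, 85.2 kcal/mol at ωB97M-V/def2-TZVP: this step's barrier moves by +5.5 kcal/mol between the two. Among the 127 steps of its class computed alike the median move is +3.4 kcal/mol; between +0.9 kcal/mol and +5.3 kcal/mol lie eight of ten: this step lies over the upper end of that span. An estimate for a next step of the class computed alike: its barrier at B3LYP-D3(BJ)/def2-SVP and the class's median on top, 2.5 kcal/mol either way, for the barrier at ωB97M-V/def2-TZVP; eight of ten or more of the counted steps bear that out. This step's own barriers, 79.7 kcal/mol at B3LYP-D3(BJ)/def2-SVP and 85.2 kcal/mol at ωB97M-V/def2-TZVP, differ by 5.5 kcal/mol; with the median added the sum reads 83.1 kcal/mol and misses by 2.1 kcal/mol: within the allowance; the allowance is the longer of the span's two sides from the median, so a step beyond the end nearer the median can still lie within the allowance. The 127 steps counted include this step.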